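`C=[C:5](C[C:3](N)=[C:2](N)N)[CH:8]=O`

Three amino groups sit on the C2-C3 double bond of the reactant `C=[C:5](C[C:3](N)=[C:2](N)N)[CH:8]=O`: two on C2 and one on C3. C3 also carries a methylene carbon, and that carbon links it to C5, so a single atom stands between C3 and C5 in the chain. C5 is itself doubly bonded, to a methylene end, and it bears the formyl group, whose carbon is C8. The product is `C=[C:5]1C[C@@:3]1(N)[C:2](N)(N)[CH:8]=O`.

A class means here the same pattern of bonds that form, break or change their order, between the same elements; its members are steps of two public data sets, computed anew.

Four bonds among these carbons change in the step: two are new, one is lost, and one changes its order. C5-C8 breaks and C2-C8 forms, which moves the formyl group from C5 to C2. C3-C5 forms between two atoms already joined through the methylene carbon, so a three-membered ring closes. C2-C3 drops to a single bond. At the saddle point, C2, C3, C5 and C8 are the reacting atoms, and they form a ring of four atoms.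

The three-membered ring of the product holds C3, C5 and the methylene carbon, and the double bond from C5 to the methylene end stands outside it. C3 now bears its amino group, C2 and two ring bonds; C2 bears its two amino groups, C3 and C8. Each of these two carbons has four single bonds, and C3 is drawn as a stereocentre. The three carbon-nitrogen bonds and the carbon-oxygen double bond are the same on both sides as drawn, and no hydrogen changes its atom.

Both barriers are electronic energies in the gas phase, counted from the minimum at the reactant end of the path, on geometries from B3LYP-D3(BJ)/def2-SVP. This step's barrier is 55.4 kcal/mol at B3LYP/def2-SVP and 54.2 kcal/mol at B3LYP-D3(BJ)/def2-SVP: it moves by -1.2 kcal/mol. The class's own record, 256 steps computed alike: a median move of -0.5 kcal/mol, eight of ten from -1.8 kcal/mol to +0.2 kcal/mol: this step lies inside that span. The class's median move, -0.5 kcal/mol, is small: what counts on a next step of this class computed alike is the allowance: the barrier at B3LYP/def2-SVP with the median added came within 1.3 kcal/mol of the barrier at B3LYP-D3(BJ)/def2-SVP in eight of ten or more of these steps. For this step too the sum came within the allowance: 54.9 kcal/mol, 0.7 kcal/mol from its barrier at B3LYP-D3(BJ)/def2-SVP; without the median added the miss is 1.2 kcal/mol; this step is one of the 256 steps counted.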